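Student: What happens in `C[CH:6]1OC(N)[C:5]1=O.[NH3:8]>>C[CH2:6]OC(N)[C:5](=O)[NH2:8]`, and how high is the barrier of that step?

Tutor: Four bonds change here: C6-H8 and C5-N8 form, while C6-C5 and N8-H8 break. The class of this step gathers steps that start from two molecules, drawn from a public data set and recomputed alike, in each of which, as here, a carbon-hydrogen bond forms, a carbon-nitrogen bond forms, a carbon-carbon bond breaks and a hydrogen-nitrogen bond breaks. The class takes in which changing bonds share an atom and leaves out all else in a structure; in size the members go up to 10 non-hydrogen atoms. The first molecule is a ring of four atoms, one oxygen and three carbons. C6 stands in that ring between the ring oxygen and C5, and it bears a methyl group and one hydrogen. C5 is a ketone carbon, with its carbonyl oxygen outside the ring. Its other ring neighbour is a carbon that bears an amino group and one hydrogen and is bonded to the ring oxygen. The second molecule is ammonia, with N8 bearing H8 and two further hydrogens. At the saddle point the reacting atoms C6, C5, N8 and H8 form a ring of four atoms. The product is an open chain with no ring in it. C6 now bears two hydrogens beside its methyl group and the oxygen, as part of an ethoxy group. C5 now bears N8 as the amino group of a primary amide. The geometries come from B3LYP-D3(BJ)/def2-SVP; the barriers, electronic energies in the gas phase, count from the separated molecules. 42.9 kcal/mol at B3LYP-D3(BJ)/def2-SVP, 51.1 kcal/mol at ωB97M-V/def2-TZVP: this step's barrier moves by +8.2 kcal/mol between the two. In its class, 90 steps computed alike, the same change comes to +7.3 kcal/mol in the median and to between +3.6 kcal/mol and +8.7 kcal/mol in eight of ten: this step lies inside that span. For a next step of this class computed alike, add the class's median to its barrier at B3LYP-D3(BJ)/def2-SVP and allow 3.7 kcal/mol either way for the barrier at ωB97M-V/def2-TZVP: the sum lay that near in eight of ten or more of the steps counted. 8.2 kcal/mol is this step's miss with nothing added, 0.9 kcal/mol its miss with the median added (42.9 kcal/mol gives 50.2 kcal/mol, against 51.1 kcal/mol at ωB97M-V/def2-TZVP); the second is within the allowance. This step is itself among the 90 steps counted.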